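`C[Si:8](C)(C)[CH2:5][C:4](c1cc(F)cc(F)c1)=[O:7]`

The bond to make is Si8-O7 and the bond to break is Si8-C5, and here is the reaction that asks for both: `C[Si:8](C)(C)[CH2:5][C:4](c1cc(F)cc(F)c1)=[O:7]>>C[Si:8](C)(C)[O:7][C:4](c1cc(F)cc(F)c1)=[CH2:5]`. The step drawn here, read from left to right, is a 1,3-shift of a silyl group from carbon to oxygen. What are you looking at on the left? The reactant, `C[Si:8](C)(C)[CH2:5][C:4](=[O:7])c1cc(F)cc(F)c1`, is a ketone. Its carbonyl carbon is C4, and C4 carries three partners: the doubly bonded oxygen O7, the methylene carbon C5, and a phenyl ring with two fluorine atoms, both meta to C4. And what does C5 carry? You find two hydrogens, the bond to C4, and the bond to the silicon atom Si8. Si8 bears three methyl groups, and this is a trimethylsilyl group with C5 as its fourth neighbour. O7 has C4 as its one neighbour. Now trace the chain of reacting atoms with your finger: Si8 is bonded to C5, C5 to C4, and C4 to O7. Silicon stands at one end of that chain and oxygen at the other, with no bond between them in the reactant.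

What is new on the right? The product, `[CH2:5]=[C:4]([O:7][Si:8](C)(C)C)c1cc(F)cc(F)c1`, is a silyl enol ether. Si8 bears O7 in place of C5, with its three methyl groups untouched. C5-C4 rises to a double bond, and C4-O7 drops to a single bond. C5 is now a terminal methylene carbon with its two hydrogens, and O7 bridges C4 and Si8. Do any hydrogens or fluorines change places? None do, and neither side of the reaction carries a formal charge.

Geometries from B3LYP-D3(BJ)/def2-SVP; on them electronic energies in the gas phase, barriers from the reactant at its lowest located minimum. From B3LYP-D3(BJ)/def2-SVP to B3LYP-D3(BJ)/def2-TZVP this step's barrier goes from 34.2 kcal/mol to 32.6 kcal/mol: by -1.6 kcal/mol. The class's own record, 83 steps computed alike: a median move of -1.6 kcal/mol, eight of ten from -2.1 kcal/mol to -1.2 kcal/mol: this step lies inside that span. In eight of ten or more of these steps the class's median, added to the barrier at B3LYP-D3(BJ)/def2-SVP, gave the barrier at B3LYP-D3(BJ)/def2-TZVP to within 0.5 kcal/mol: on a next step of the class computed alike allow for that much. For this step too the sum came within the allowance: 32.6 kcal/mol, 0.0 kcal/mol from its barrier at B3LYP-D3(BJ)/def2-TZVP; without the median added the miss is 1.6 kcal/mol; this step is itself among the 83 steps counted.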